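Which bonds change in `O=c1o[cH:4][cH:5][cH:2][cH:3]1.O=C(C(F)(F)F)[CH:7]=[CH2:1]>>O=C1O[C@@H:4]2[CH:5]=[CH:2][C@H:3]1[CH2:1][C@@H:7]2C(=O)C(F)(F)F`? C3-C1 forms. C4-C7 forms. C1-C7 drops to a single bond. C3-C2 and C5-C4 each drop to a single bond, and C2-C5 rises to a double bond. I read the product next. A new six-membered ring runs through C3, C2, C5, C4, C7 and C1. The ring oxygen and the lactone carbonyl carbon stay on as a bridge between C4 and C3. C7 keeps its carbonyl group with the trifluoromethyl group on it.

The step drawn here, read from left to right, is a Diels-Alder reaction of a 2-pyrone with an alkene.

I have two questions. How high is the barrier for this step? How far apart do the numbers lie from one level to another?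

The saddle point and the minima on both sides were optimised at B3LYP-D3(BJ)/def2-SVP, in the gas phase. The saddle point has the s-cis shape: the oxygen of the carbonyl group on C7 stands on the same side of its bond to C7 as the double bond C1-C7.

Now I need energies. Here the level is B3LYP-D3(BJ)/def2-SVP in the gas phase, energies are told in electronic energy and a barrier is measured from the separated molecules, save where something else is named. The calculation finds an 11.4 kcal/mol barrier at B3LYP-D3(BJ)/def2-SVP in the gas phase, in electronic energy, above the separated molecules. For the whole step I take a reaction energy of -24.4 kcal/mol at B3LYP-D3(BJ)/def2-SVP in the gas phase, in electronic energy, between the separate, relaxed molecules of the two sides.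

Every other level is a single point on those same geometries. I begin with a new basis set. Here the barrier is an 11.4 kcal/mol barrier at B3LYP-D3(BJ)/6-31G(d)//B3LYP-D3(BJ)/def2-SVP in the gas phase, in electronic energy, above the separated molecules, and the step has a reaction energy of -24.3 kcal/mol at B3LYP-D3(BJ)/6-31G(d)//B3LYP-D3(BJ)/def2-SVP in the gas phase, in electronic energy, between the separate, relaxed molecules of the two sides. From B3LYP-D3(BJ)/def2-SVP to B3LYP-D3(BJ)/6-31G(d)//B3LYP-D3(BJ)/def2-SVP the barrier, counted from the separated molecules, moves by 0.0 kcal/mol: the two values count as about the same; both barriers are in electronic energy in the gas phase.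

I go back to the first basis set and take the next name on my list. That single point yields a 21.4 kcal/mol barrier at B3LYP/def2-SVP//B3LYP-D3(BJ)/def2-SVP in the gas phase, in electronic energy, above the separated molecules. The step comes with a reaction energy of -15.4 kcal/mol at B3LYP/def2-SVP//B3LYP-D3(BJ)/def2-SVP in the gas phase, in electronic energy, between the separate, relaxed molecules of the two sides. From B3LYP-D3(BJ)/def2-SVP to B3LYP/def2-SVP//B3LYP-D3(BJ)/def2-SVP the barrier, counted from the separated molecules, rises by 10.0 kcal/mol; both barriers are in electronic energy in the gas phase.

One functional remains, and it arrives with its own basis set. Its single point has a 16.6 kcal/mol barrier at M06-2X/def2-TZVP//B3LYP-D3(BJ)/def2-SVP in the gas phase, in electronic energy, above the separated molecules. For the step I write down a reaction energy of -25.1 kcal/mol at M06-2X/def2-TZVP//B3LYP-D3(BJ)/def2-SVP in the gas phase, in electronic energy, between the separate, relaxed molecules of the two sides. From B3LYP-D3(BJ)/def2-SVP to M06-2X/def2-TZVP//B3LYP-D3(BJ)/def2-SVP the barrier, counted from the separated molecules, rises by 5.2 kcal/mol; both barriers are in electronic energy in the gas phase.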